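What could the forecaster see, and what not? It had the structures of the step and no computed number at all: `COc1ccccc1OC[C@@H]1N(C(=O)CC(=O)[O-])CC[S@+:2]1[O-:7].C[CH2:6][Br:8]>>COc1ccccc1OC[C@@H]1N(C(=O)CC(=O)[O-])CC[S@+:2]1[O:7][CH2:6]C.[Br-:8]`. Read off the drawing, O7 bears a formal negative charge and sits on the positively charged S2, while C6 carries Br8 in the bromoethane. In the product O7 is bonded to C6 and bromide stands apart. O7-C6 forms and C6-Br8 breaks. A carboxylate group also lies in the side chain on the ring nitrogen. The change drawn is a halide displacement at carbon by an anion.

What could be inferred from that alone? The forecaster reasoned that the reacting groups were essentially neutral and would generate a cationic centre and a bromide ion. It judged such a charge-separating step to be costly. The forecaster thought the sulfoxide oxygen a modest nucleophile. It argued that the internal anion should keep the barrier somewhat below that of a fully neutral pair. For the saddle point, the forecaster reasoned that bromide would have to carry substantial charge before being stabilised, so C6-Br8 should be strongly stretched. The forecaster assumed oxygen to be a compact nucleophile, and it expected O7-C6 to be long beside a finished bond yet fairly advanced.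

Before any height can be trusted, its source has to be known. A neural network potential named OrbMol v2 yielded structures and energies. The measure is gas-phase electronic energy, from the partners' complex, save where noted.

How high is the step, then? The computation shows a 28.7 kcal/mol barrier. The blind forecast of 30.0 kcal/mol for the barrier lay 1.3 kcal/mol too high. The path began from one initial conformer.

The bonds come next, and a sceptic asks what the measure of a bond means here. Bond orders (Wiberg) and charges are from GFN2-xTB.

How far has C6-Br8 stretched? The optimised structures have C6-Br8 measuring 1.97 Å at the reactant end, against C6-Br8 measuring 2.67 Å in the transition structure. The guess of 2.45 Å for C6-Br8 proved 0.22 Å too short.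

What bonding is left in it? The same structure carries a C6-Br8 bond order of 0.39. S2-O7 is drawn as a single bond on both sides. The saddle point gives that bond an S2-O7 bond order of 1.46.

What remains is the forming bond, where the calculation assigns an O7-C6 bond order of 0.42. How long is it? The computed geometries show O7-C6 of length 1.46 Å at the end of the path, beside O7-C6 of length 1.87 Å at the transition state. The forecast of 1.98 Å for O7-C6 came out 0.11 Å too long. The potential stands in for ωB97M-V in def2-TZVPD.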